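`O=[C:6]1[C@H:9]2[CH:2]=[C:5](C(F)(F)F)[C@@H:11]([O:3]1)[C:7](c1ccco1)=[CH:10]2`

No new bond has to be made in this step as drawn, and two have to break: C9-C6 and C11-O3. Everything else is a shift of bond order, so start by drawing it out. The reactant is `O=[C:6]1[C@H:9]2[CH:2]=[C:5](C(F)(F)F)[C@@H:11]([O:3]1)[C:7](c1ccco1)=[CH:10]2`. C9 and C11 are the bridgeheads, and three two-atom bridges run between them: C2 and C5, C10 and C7, C6 and O3. C6 is the carbonyl carbon, bonded to C9 on one side and to O3 on the other, and O3 in turn is bonded to C11. Cut C9-C6 and C11-O3 and that whole bridge leaves with its carbonyl oxygen as `O=C=O`. What stays behind is `FC(F)(F)[c:5]1[cH:2][cH:9][cH:10][c:7](-c2ccco2)[cH:11]1`, with C9, C2, C5, C11, C7 and C10 as the benzene ring.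

Now the bond orders. O3-C6 rises to a double bond in the departing fragment. C2-C5 and C10-C7 are drawn as double bonds in the reactant and end up as bonds of the benzene ring. C9-C2, C9-C10, C5-C11 and C11-C7 are drawn as single bonds in the reactant and gain double-bond character. The trifluoromethyl group stands on C5 and the furan ring on C7. Both of these atoms are bonded to C11. No hydrogen moves: C2, C9, C10 and C11 each carry one on both sides of the arrow. C9 and C11 are the two stereocentres of the reactant, and the product has none.

The step drawn here, read from left to right, is a retro-Diels-Alder loss of carbon dioxide from the bicyclic adduct of a 2-pyrone and an alkyne.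

Open questions for these notes. Does the path run in a single stage, or with a stop along the way? Where does the transition state lie in the stretch in which the bonds change? How high is the climb to it, and what do C9-C6 and C11-O3 look like there? And what is the energy of the whole step?

For later me, what follows is electronic energy at B3LYP-D3(BJ)/def2-SVP in the gas phase wherever nothing else is named, with each barrier counted from the minimum at the reactant end of the path. By bond order is meant the Wiberg bond order in the IAO basis.

Take the shape of the path to begin with. The path runs in one stage. And the top of the climb? The transition state lies at 36% of the stretch of the path in which the bonds change, and judged by how far the bond changes have come, the transition state is central.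

At that saddle point the two breaking bonds are the thing to look at. At 36% of the stretch of the path in which the bonds change the electronic energy at B3LYP-D3(BJ)/def2-SVP in the gas phase is 16.4 kcal/mol above the minimum at the reactant end of the path, with C9-C6 at 1.79 Å (bond order 0.60), C11-O3 at 1.90 Å (0.47). The climb to it comes out as a 16.4 kcal/mol barrier in electronic energy above the minimum at the reactant end of the path at B3LYP-D3(BJ)/def2-SVP in the gas phase. A second evaluation on the same geometry gives a 20.8 kcal/mol barrier in electronic energy above the minimum at the reactant end of the path at ωB97M-V/def2-TZVP//B3LYP-D3(BJ)/def2-SVP in the gas phase.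

Next look at C9-C6 and C11-O3 again, the two links that still tie C6 and O3 to the ring. In the calculation, at 50% of the stretch of the path in which the bonds change the electronic energy at B3LYP-D3(BJ)/def2-SVP in the gas phase is 12.8 kcal/mol above the minimum at the reactant end of the path, with C9-C6 at 1.92 Å (bond order 0.42), C11-O3 at 2.01 Å (0.27). Then the same two links once more, at the next stop on the path. At 95% of that stretch the energy is -21.1 kcal/mol, with C9-C6 at 2.37 Å (bond order 0.08), C11-O3 at 2.32 Å (0.03). The point at 95% of that stretch is not the path's end: its energy stands 31.3 kcal/mol above the minimum at the product end of the path. The whole step comes out at a -52.4 kcal/mol reaction energy in electronic energy between the minima at the two ends of the path at B3LYP-D3(BJ)/def2-SVP in the gas phase.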